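`CC(=O)[C:7](C)=[N+:3]=[N-:6].c1cc([C:9]#[CH:1])ccn1>>CC(=O)[C@@:7]1(C)[N:3]=[N:6][CH:1]=[C:9]1c1ccncc1`

`CC(=O)[C:7](C)=[N+:3]=[N-:6].N#CC[C:9]#[CH:1]>>CC(=O)[C@@:7]1(C)[N:3]=[N:6][CH:1]=[C:9]1CC#N`

Taken from left to right as drawn, the one reaction is a 1,3-dipolar cycloaddition of a diazo compound to an alkyne and so is the other.

The diazo compound is the same in both reactions: `CC(=O)[C:7](C)=[N+:3]=[N-:6]`, where C7 carries a methyl group and an acetyl group and is double-bonded to N3. On the left-hand side it stands next to an alkyne with a hydrogen on C1 and the varied group on C9: `[CH:1]#[C:9]c1ccncc1` in the 4-pyridyl member, `[CH:1]#[C:9]CC#N` in the cyanomethyl member. The right-hand side of each reaction is a single molecule, built on a five-membered ring of C7, N3, N6, C1 and C9.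

In both members, two new bonds appear on the right-hand side: C7-C9 forms and N6-C1 forms. No bond is gone altogether. C7-N3 drops to a single bond, and C9-C1 drops from a triple bond to a double bond.

The one group that is changed is the group on C9. In the 4-pyridyl member it is a pyridine ring, joined to C9 through the carbon para to the ring nitrogen. In the cyanomethyl member it is a methylene carbon on C9, and that methylene carries a cyano group. On both sides of both reactions the group stands directly on C9, an atom whose bonds change. On the left-hand side, C9 is an alkyne carbon. On the right-hand side, it is a ring carbon next to C7 and C1.

Reactants and products keep their gas-phase structures, and the solvent model is applied to these in a single-point calculation; either member's reaction energy is a difference between the separate, relaxed molecules of the two sides: right-hand side less left-hand side; what is compared throughout is the electronic reaction energy at B3LYP-D3(BJ)/def2-SVP; which member has the lower, that is the more negative, reaction energy is said only for differences above 1.0 kcal/mol.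

In the gas phase, -47.4 kcal/mol is computed as the reaction energy of the 4-pyridyl member, -49.7 kcal/mol as that of the cyanomethyl member, so that the cyanomethyl member lies 2.3 kcal/mol lower.

For the reaction energy in a conductor-like polarizable continuum model of acetonitrile the calculation returns -46.8 kcal/mol for the 4-pyridyl member and -48.7 kcal/mol for the cyanomethyl member; the two differ by 1.9 kcal/mol, with the cyanomethyl member the lower.

The difference, the cyanomethyl member's reaction energy less the 4-pyridyl member's, is what a formal exchange would cost or give: the cyanomethyl member's reaction forwards together with the 4-pyridyl member's backwards.

Putting the conductor-like model of acetonitrile in place of the gas phase shifts the 4-pyridyl member's reaction energy by +0.6 kcal/mol and the cyanomethyl member's by +1.0 kcal/mol; the difference reads -2.3 kcal/mol in the gas phase and -1.9 kcal/mol in the conductor-like model of acetonitrile and so changes by 0.4 kcal/mol.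

In this class, where 329 pairs of 315 reactions are counted, one reaction energy shifts by 1.0 kcal/mol and a pair's difference by 0.6 kcal/mol (median sizes); in eight pairs out of ten the difference changes by 1.6 kcal/mol at most; a lower member can be named in the gas phase in 261 pairs: in the conductor-like model of acetonitrile the same member is lower in 227, the other in none, and the call is too close in 34; this pair was itself counted.

Given a further pair from this class, no correction is applied: the difference in the gas phase is taken over in the conductor-like model of acetonitrile, and eight times out of ten that misses by 1.6 kcal/mol or less; in 227 of the 261 ranked pairs the lower member stays the same; single reaction energies are shifted more, but less than twice as much: 1.0 kcal/mol against 0.6 kcal/mol in the median; what is measured is the change of medium, not the error of the continuum model.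

Carried over unchanged, this pair's difference would be off by 0.4 kcal/mol, within the 1.6 kcal/mol allowed; the ranking is the same both times: the cyanomethyl member lies lower in the gas phase and in the conductor-like model of acetonitrile.

How often such an estimate holds was counted on some computed cases of the class; for further cases it may hold less often.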